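The bonds to be made and broken stand in the drawing: `CO[C@:1]12[CH:11]=[CH:7][C@H:3]([C:2](=O)[O:10]1)[CH:4]=[C:8]2SC>>CO[c:1]1[cH:11][cH:7][cH:3][cH:4][c:8]1SC.O=[C:2]=[O:10]`. As drawn, from left to right, this step is a retro-Diels-Alder loss of carbon dioxide from the bicyclic adduct of a 2-pyrone and an alkyne. C3-C2 and C1-O10 are the two bonds that break, and no two atoms that were apart in the adduct become joined. The adduct is a bridged bicycle with C1 and C3 as its bridgeheads. Three bridges link them: C11 and C7 carry one ring double bond, C8 and C4 carry another, and O10 and C2 make up the lactone bridge. C1 bears the methoxy group, O10 and two ring carbons. C3 bears one hydrogen and the carbonyl carbon C2. The methylthio group stands on C8, next to C1. With C3-C2 and C1-O10 broken, the lactone bridge leaves as carbon dioxide, in which C2-O10 rises to a double bond. What is new in the other product is the benzene ring through C1, C11, C7, C3, C4 and C8, where C3 now bears its hydrogen as its one substituent. Counted from the reactant at its lowest located minimum: electronic energies, gas phase, geometries from B3LYP-D3(BJ)/def2-SVP throughout. -2.0 kcal/mol: by so much this step's barrier moves from B3LYP-D3(BJ)/def2-SVP, 8.9 kcal/mol, to B3LYP-D3(BJ)/def2-TZVP, 6.9 kcal/mol. Eight of ten of the 357 steps of its class computed alike show a move between -2.0 kcal/mol and -1.3 kcal/mol, with a median of -1.6 kcal/mol: this step lies at the lower edge of that span. For a next step computed alike expect the barrier at B3LYP-D3(BJ)/def2-TZVP within 0.4 kcal/mol of its barrier at B3LYP-D3(BJ)/def2-SVP plus the class's median: the sum lay that near in eight of ten or more of the steps counted. Taken as it is, this step's barrier at B3LYP-D3(BJ)/def2-SVP misses the one at B3LYP-D3(BJ)/def2-TZVP by 2.0 kcal/mol; the class's median added gives a sum of 7.3 kcal/mol, 0.4 kcal/mol away: within the allowance. The 357 steps counted include this step.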